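`Oc1cc[cH:1][nH:9]1`

Question: what does replacing the hydrogen on N9 by a methyl group do to the barrier of the shift of H1 from C1 to N9?

In `Oc1cc[cH:1][nH:9]1` and in `C[n:9]1c(O)cc[cH:1]1` the ring nitrogen N9 is bonded to C1, which carries H1, and on its other side to the ring carbon that bears the hydroxyl group. The step is `Oc1cc[cH:1][nH:9]1>>OC1=CC=[C-:1][NH2+:9]1` for the hydrogen member and `C[n:9]1c(O)cc[cH:1]1>>C[NH+:9]1C(O)=CC=[C-:1]1` for the methyl member. C1-H1 breaks and N9-H1 forms, and the three reacting atoms make a three-membered ring at the transition state. As drawn, the product carries a formal negative charge on C1 and a formal positive charge on N9. The varied group sits directly on N9, an atom that acquires a bond.

The forecaster reasoned that an alkyl group on a nitrogen turning ammonium-like should stabilise the developing positive charge. It reasoned that this help would be felt already at the transition state, where the migrating hydrogen would be partly bound to nitrogen. The hydroxyl group was expected to cancel between the members, and hindrance of the transfer by the methyl group was expected to cost next to nothing. The methyl member should therefore cross the easier saddle, by a small margin.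

For the energies, barriers are counted from the minimum at the reactant end of the path; unless something else is named they are given in electronic energy, in the gas phase, at ωB97M-V/def2-TZVP//B3LYP-D3(BJ)/def2-SVP. At this level of theory the barrier of the methyl member lies 1.9 kcal/mol below that of the hydrogen member. On the direction: the forecast that the methyl member would have the lower barrier holds: the barrier for the methyl member, 88.0 kcal/mol, is lower than that for the hydrogen member, 89.9 kcal/mol. On the size: the forecast of 2.0 kcal/mol for the gap by which the methyl member would lie below the other came out 0.1 kcal/mol too large, which counts as a hit.

Now the two transition states; bond orders are Wiberg bond orders in the IAO basis and charges are IAO charges, at B3LYP-D3(BJ)/def2-SVP. The group stands on N9, and N9-H1 is the bond to ask about at the outset. The calculation gives that N9-H1 has covered 62% of the way to its product bond order at the transition state of the hydrogen member and that N9-H1 has covered 61% of the way to its product bond order at the transition state of the methyl member. Within each member, C1-H1 and N9-H1 are about equally far along at the transition state of the hydrogen member, and C1-H1 and N9-H1 are about equally far along at the transition state of the methyl member. As to position on the path, the calculation gives that the transition state is late in both members. Set side by side at this level, the two members are about the same in the share of its change in bond order that N9-H1 has made, the share of its change in bond order that C1-H1 has made, the charge on H1 and the charge on C1, all at the transition state. On the substituted atom itself the calculation gives that the charge on N9 at the transition state of the methyl member, -0.11 e, is more positive than that at the transition state of the hydrogen member, -0.26 e. At the end of the step, this level gives that the reaction energy in electronic energy between the minima at the two ends of the path at ωB97M-V/def2-TZVP//B3LYP-D3(BJ)/def2-SVP in the gas phase for the hydrogen member, 77.8 kcal/mol, is higher than that for the methyl member, 76.0 kcal/mol.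

What comes with the lower barrier in this pair?

In this pair the lower barrier at ωB97M-V/def2-TZVP goes with the more positive charge on N9 at the transition state.

In this pair the lower barrier goes with the lower reaction energy between the minima at the two ends of the path.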